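Study notes, the step as drawn: `[CH:6]#[N+:8][CH2-:7].COC(=O)[C:9](CO)=[CH2:4]>>COC(=O)[C@@:9]1(CO)[CH2:7][N:8]=[CH:6][CH2:4]1`.

As drawn, from left to right, this step is a 1,3-dipolar cycloaddition of a nitrile ylide to an alkene.

Start with what sits at the reacting atoms. The ylide `[CH:6]#[N+:8][CH2-:7]` is a chain of three heavy atoms, and its two carbon ends are the ones that react. C6 carries a single hydrogen. C7 is a methylene end and bears the formal negative charge, while the formal positive charge is on the central N8. In the alkene `COC(=O)[C:9](CO)=[CH2:4]`, C4 is a plain methylene end, and C9 carries a methyl ester group and a hydroxymethyl group.

The product side is one neutral molecule, `COC(=O)[C@@:9]1(CO)[CH2:7][N:8]=[CH:6][CH2:4]1`, with a five-membered ring of four carbons and one nitrogen. Two bonds are new. C6-C4 forms between the ylide's one-hydrogen end and the methylene end of the alkene. C7-C9 forms between the ylide's methylene end and the alkene carbon that holds the two groups. C4-C9 drops to a single bond. The carbon-nitrogen triple bond of the ylide is drawn as a double bond in the product, and both formal charges are gone. No connection between two atoms is lost outright. C9 ends up with four different groups on it and is drawn with one defined configuration.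

The geometries, the harmonic frequencies and the energies all come from one level, B3LYP-D3(BJ)/def2-SVP in the gas phase; both reaction energies are taken between the separate, relaxed molecules of the two sides, the reactant side's energy being taken off the product side's; in this class two molecules become one.

This step's reaction energy is -71.7 kcal/mol in electronic energy and -65.5 kcal/mol with zero-point energy: a correction of +6.2 kcal/mol.

The correction is a change in zero-point energy, the energy that every vibration keeps even at absolute zero: one molecule made from two has more vibrations than the two had together.

Class aside, over 22,029 computed steps in which two molecules become one, none larger than 28 non-hydrogen atoms, the correction has a median of +4.5 kcal/mol, and four in five lie between +3.4 kcal/mol and +5.6 kcal/mol; for a step whose class is not counted, that gives: electronic reaction energy plus 4.5 kcal/mol, margin 1.1 kcal/mol. That margin comes from the classes counted, most of them cycloadditions, and holds less often outside them.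

In this class by itself 262 steps are counted: a median correction of +6.1 kcal/mol, with four in five from +5.6 kcal/mol to +6.6 kcal/mol; this step lies inside that range.

The finer rule puts the reaction energy with zero-point energy of a further step of the class at its electronic reaction energy plus 6.1 kcal/mol, margin 0.5 kcal/mol, as far as that range reaches from the median; such a margin covers the correction alone and says nothing of how accurate either reaction energy is.

This step by the coarser rule: -67.2 kcal/mol, against -65.5 kcal/mol from the calculation, a gap of 1.7 kcal/mol, outside that rule's margin of 1.1 kcal/mol.

With the class's median instead, -71.7 kcal/mol plus 6.1 kcal/mol makes -65.6 kcal/mol, 0.1 kcal/mol away from the computed -65.5 kcal/mol, inside the class's margin of 0.5 kcal/mol; of the two the class's rule lands nearer.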